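Start with only what the drawing can vouch for, in `CC(=O)O[C:2]1=[CH:4][CH:5]=[CH:8][C@:9]1(C)[CH:1]=O`. The ring has five carbons. C9 is the one ring carbon without a double bond, and it carries a methyl group and the formyl group, whose carbon is C1. On one side of C9 stands C2, which bears the oxygen of the acetate ester group. On the other side stands C8, which bears a hydrogen. C4 and C5 complete the ring, with one hydrogen each.

Which bonds does each route touch? The shift away from the group is drawn as `CC(=O)O[C:2]1=[CH:4][CH:5]=[CH:8][C@:9]1(C)[CH:1]=O>>CC(=O)O[C:2]1=[C:9](C)[C@@H:8]([CH:1]=O)[CH:5]=[CH:4]1`. Here C1-C8 forms and C1-C9 breaks. In the ring, C9-C2 rises to a double bond and C5-C4 rises to a double bond, while C8-C5 drops to a single bond and C4-C2 drops to a single bond. The shift onto the substituted carbon is drawn as `CC(=O)O[C:2]1=[CH:4][CH:5]=[CH:8][C@@:9]1(C)[CH:1]=O>>CC(=O)O[C@:2]1([CH:1]=O)[CH:4]=[CH:5][CH:8]=[C:9]1C`. Here C1-C2 forms and C1-C9 breaks. C9-C8 rises to a double bond and C4-C5 rises to a double bond, while C2-C4 drops to a single bond and C5-C8 drops to a single bond. The reactants drawn for the two routes are mirror images, but either enantiomer can take either route.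

The two routes part only at the carbon that receives C1. From these structures one would expect that carbon to decide the matter. At C8 the formyl group would arrive at a carbon holding a single hydrogen. At C2 it would have to land on a carbon already holding the ester oxygen next to the methyl group on C9. The forecaster reasoned that the ester oxygen pushes density onto C4 and leaves C2 the less nucleophilic end of its double bond. The forecaster argued that the shift onto C2 would lose the conjugation between the ester oxygen and the diene. The forecaster expected that the shift away from the group would have the lower barrier.

Unless something else is named, an energy here is an electronic energy at ωB97M-V/def2-TZVP on geometries from B3LYP-D3(BJ)/def2-SVP in the gas phase, and a barrier is counted from the reactant at its lowest located minimum. The blind forecast that the shift away from the group path would have the lower barrier does not hold: the barrier in electronic energy above the reactant at its lowest located minimum at ωB97M-V/def2-TZVP//B3LYP-D3(BJ)/def2-SVP in the gas phase on the shift onto the substituted carbon path, 15.6 kcal/mol, and that on the shift away from the group path, 15.9 kcal/mol, are about the same.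

Two barriers alone leave the structures of the saddle points unknown, and those have to be looked at next. Bond orders are Wiberg bond orders in the IAO basis, at B3LYP-D3(BJ)/def2-SVP. What does the shift away from the group look like at the top? Its saddle point has 1.83 Å for C1-C8 and 1.84 Å for C1-C9 at the transition state of the shift away from the group path. How far has each bond changed there? C1-C8 stands at 49% of its change in bond order, and C1-C9 stands at 50% of its change in bond order. C1-C9 and C1-C8 are about equally far along at the transition state of the shift away from the group path.

The same two questions go to the rival route. Its saddle point has 1.89 Å for C1-C2 and 1.90 Å for C1-C9 at the transition state of the shift onto the substituted carbon path. For the bond orders, C1-C2 stands at 45% of its change in bond order, and C1-C9 stands at 55% of its change in bond order.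

How wide, then, is the gap between the barriers? The barrier in electronic energy above the reactant at its lowest located minimum at ωB97M-V/def2-TZVP//B3LYP-D3(BJ)/def2-SVP in the gas phase of the shift away from the group path and that of the shift onto the substituted carbon path lie 0.3 kcal/mol apart, which counts as about the same. Can a single route be named from these figures? The shift onto the substituted carbon path and the shift away from the group path lie too close to name a winner.

Where do the two saddle points differ? Take the one bond that both routes break: C1-C9 at the transition state of the shift onto the substituted carbon path, 1.90 Å, is longer than that bond at the transition state of the shift away from the group path, 1.84 Å. And where does each saddle point stand along its route? The transition state is central in both paths.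

What of the two products, each measured against its reactant? The reaction energy in electronic energy between the separate, relaxed molecules of the two sides at ωB97M-V/def2-TZVP//B3LYP-D3(BJ)/def2-SVP in the gas phase on the shift away from the group path, -1.0 kcal/mol, is lower than that on the shift onto the substituted carbon path, 0.5 kcal/mol.

One check remains, on the method behind the geometries: the barrier in electronic energy above the reactant at its lowest located minimum at B3LYP-D3(BJ)/def2-SVP in the gas phase on the shift onto the substituted carbon path, 15.4 kcal/mol, and that on the shift away from the group path, 14.6 kcal/mol, are about the same.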